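On seeing the reaction `[CH:5]#[N+:6][NH-:8].C[C:4]#[C:7]c1cccnc1>>C[c:4]1[cH:5][n:6][nH:8][c:7]1-c1cccnc1`, the forecaster thought that the new ring would be highly stabilised from the moment it closed, and that the step would release a great deal of energy.

The step drawn here, read from left to right, is a 1,3-dipolar cycloaddition of a nitrile imine to an alkyne.

In this step, partner A is `[CH:5]#[N+:6][NH-:8]`, which bears C5, N6 and N8, and partner B is `C[C:4]#[C:7]c1cccnc1`, which bears C4 and C7. As drawn, C5 and N8 are the two ends of partner A, joined through N6, which bears a formal positive charge, while N8 bears a formal negative one. In partner B, C4 and C7 share the triple bond; C4 bears the methyl group and C7 bears the pyridine ring. Two bonds form, C5-C4 and N8-C7, and they close a ring of five atoms: C4, C5, N6, N8 and C7. N8 keeps its hydrogen in the product.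

The forecaster reasoned that C5 would be the more nucleophilic end of partner A, with the larger orbital coefficient. It reasoned that the pyridine ring on C7 should polarise the triple bond, so that C4 would be the more electrophilic carbon. The forecaster argued that the ring should also make C7 the harder carbon to reach, and that N8-C7 should lag. The forecaster concluded that C5-C4 would be the shorter bond at the transition state, and that N8-C7 would be the longer. The forecaster judged that the transition state would come early, since the product would be so stabilised and the energy released so great. It inferred that both distances would still be far from bonding at that point. The forecaster judged that the addition should be intrinsically easy, but that the two substituents on the alkyne should add some cost. It reasoned that ordering the two partners from their complex would lift the free-energy barrier above the purely electronic value.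

The first question for the calculation concerns the geometry of the saddle point. The optimised structure has a C5-C4 distance of 2.30 Å at the transition state. The forecast of 2.20 Å for C5-C4 came out 0.10 Å too short, which counts as a hit. The second forming bond appears with an N8-C7 distance of 2.47 Å. The forecast of 2.45 Å for N8-C7 came out 0.02 Å too short, which counts as a hit. Set beside these, the two bonds have a C5-C4 distance of 1.42 Å at the product end of the path and an N8-C7 distance of 1.37 Å.

Distances describe where the atoms are, and bond orders describe what the electrons are doing between them. The bond orders are of Wiberg's kind, in the IAO basis and the charges are IAO charges, at B3LYP-D3(BJ)/def2-SVP. The two forming bonds carry a C5-C4 bond order of 0.24 at the transition state and an N8-C7 bond order of 0.18. Within the framework of the partners, the computed structure has an N6-N8 bond order of 1.50, a C5-N6 bond order of 2.14 and a C4-C7 bond order of 2.50. Progress along the path can be stated bond by bond: C5-C4 has made 18% of its change in bond order, and N8-C7 has made 14% of its change in bond order. The two forming bonds have made 16% of their change in bond order on average. At the transition state, C5-C4 and N8-C7 are about equally far along, and along the path the bonds change in one stage. As for the position of the saddle point on the path, the blind forecast that the transition state would be early holds: this is an early transition state.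

The reacting atoms can also be followed by their charges. At one end of partner A the calculation sets a charge of -0.22 e on C5 at the reactant end of the path beside a charge of -0.14 e on C5 at the transition state. The other end has a charge of -0.40 e on N8 at the reactant end of the path beside a charge of -0.36 e on N8 at the transition state. In partner B there stands a charge of -0.04 e on C4 at the reactant end of the path beside a charge of -0.04 e on C4 at the transition state, and the second carbon has a charge of -0.07 e on C7 at the reactant end of the path beside a charge of -0.06 e on C7 at the transition state.

The energies remain to be considered. Energies are given in free energy (low modes after Grimme, 1 atm) at ωB97M-V/def2-TZVP//B3LYP-D3(BJ)/def2-SVP in the gas phase and a barrier is counted from the complex of the two partners, unless something else is named. Partner A has the HOMO of partner A at -6.5 eV at B3LYP-D3(BJ)/def2-SVP and the LUMO of partner A at -0.7 eV at B3LYP-D3(BJ)/def2-SVP. Opposite these, partner B has the HOMO of partner B at -6.5 eV at B3LYP-D3(BJ)/def2-SVP and the LUMO of partner B at -1.2 eV at B3LYP-D3(BJ)/def2-SVP. The gap from the HOMO of partner B to the LUMO of partner A at B3LYP-D3(BJ)/def2-SVP, 5.8 eV, is larger than the gap from the HOMO of partner A to the LUMO of partner B at B3LYP-D3(BJ)/def2-SVP, 5.3 eV.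

The cost of deforming the two molecules comes next. The electronic distortion energy of partner B at B3LYP-D3(BJ)/def2-SVP in the gas phase, 8.2 kcal/mol, is smaller than that of partner A, 10.4 kcal/mol. The 10.4 kcal/mol of electronic energy to distort partner A, the 8.2 kcal/mol of electronic energy to distort partner B and the electronic interaction energy of -11.0 kcal/mol between them add up to the barrier of 7.6 kcal/mol in electronic energy above the separated molecules at B3LYP-D3(BJ)/def2-SVP in the gas phase. The step as a whole carries a -94.6 kcal/mol reaction energy in free energy (low modes after Grimme, 1 atm) between the minima at the two ends of the path at ωB97M-V/def2-TZVP//B3LYP-D3(BJ)/def2-SVP in the gas phase. The final quantity is the height of the saddle point, for which the calculation reports a barrier that comes to 16.5 kcal/mol in free energy (low modes after Grimme, 1 atm) above the complex of the two partners at ωB97M-V/def2-TZVP//B3LYP-D3(BJ)/def2-SVP in the gas phase. The blind forecast of 17.0 kcal/mol for the barrier in free energy (low modes after Grimme, 1 atm) above the complex of the two partners at ωB97M-V/def2-TZVP//B3LYP-D3(BJ)/def2-SVP in the gas phase came out 0.5 kcal/mol too high, which counts as a hit.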